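`C[N:4]=[N+:6]=[N-:5].CN(C)C(=O)[CH:8]=[CH2:1]`

Two bonds have to be made in this step, N4-C8 and N5-C1, and the reaction as drawn is `C[N:4]=[N+:6]=[N-:5].CN(C)C(=O)[CH:8]=[CH2:1]>>CN(C)C(=O)[C@@H:8]1[N:4](C)[N:6]=[N:5][CH2:1]1`. As drawn, from left to right, this step is a 1,3-dipolar cycloaddition of an azide to an alkene. Taken on its own, the azide `C[N:4]=[N+:6]=[N-:5]` is a chain of three nitrogen atoms: N4 carries the methyl group, N6 bears a formal positive charge and N5 a formal negative charge. The alkene `CN(C)C(=O)[CH:8]=[CH2:1]` has C8 and C1 joined by a double bond; C8 holds one hydrogen and the dimethylamide group, and C1 is a methylene end. In the product `CN(C)C(=O)[C@@H:8]1[N:4](C)[N:6]=[N:5][CH2:1]1`, N4 is bonded to C8 and N5 is bonded to C1, while the methyl group stays on N4 and the dimethylamide group stays on C8. In the same step N4-N6 drops to a single bond and C8-C1 drops to a single bond. The product holds a ring of five atoms, N4, N6, N5, C1 and C8, with no formal charge on any of them.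

What the drawing leaves open concerns the path between these two ends: its height, the place of its transition state, and the state of the forming bonds there. These are matters for the calculation. Here the level is B3LYP-D3(BJ)/def2-SVP in the gas phase, energies are told in electronic energy and a barrier is measured from the complex of the two partners, save where something else is named. Bond orders are Wiberg bond orders in the IAO basis.

The atoms to watch are N4 with C8 and N5 with C1: at 3% of the stretch of the path in which the bonds change, the electronic energy at B3LYP-D3(BJ)/def2-SVP in the gas phase is 7.7 kcal/mol above the complex of the two partners, with N4-C8 at 2.59 Å (bond order 0.05), N5-C1 at 2.52 Å (0.07).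

Where along the path does the transition state lie? The transition state is reached at 46% of the stretch of the path in which the bonds change. How high is that transition state? The climb to it comes out as a barrier of 18.6 kcal/mol above the complex of the two partners, in electronic energy at B3LYP-D3(BJ)/def2-SVP in the gas phase. Beside it stands a barrier of 22.2 kcal/mol above the complex of the two partners, in electronic energy at ωB97M-V/def2-TZVP//B3LYP-D3(BJ)/def2-SVP in the gas phase. The reacting atoms form a ring of five atoms at the transition state, and it is s-cis: the oxygen of the non-reacting carbonyl group on C8 lies on the same side of its bond to C8 as the double bond C8-C1.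

How far has the pair of forming bonds come at the transition state? At the transition state the two forming bonds stand, on average, at 38% of their change in bond order; under 40% counts as early and over 60% as late, so it is early; the per cent of the stretch measures something else, the place on the way. The path runs in one stage.

The atoms to read next are again N4 with C8 and N5 with C1: at 50% of the stretch of the path in which the bonds change, the electronic energy at B3LYP-D3(BJ)/def2-SVP in the gas phase is 18.4 kcal/mol above the complex of the two partners, with N4-C8 at 2.15 Å (bond order 0.36), N5-C1 at 1.98 Å (0.49).

The point at 50% of that stretch is not the path's end: its energy stands 36.1 kcal/mol above the minimum at the product end of the path. The calculation gives a reaction energy of -17.7 kcal/mol between the minima at the two ends of the path, in electronic energy at B3LYP-D3(BJ)/def2-SVP in the gas phase.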